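How far can one get with this step from the drawing alone, and what does the calculation then give?

Begin with what the forecaster could see, and what not. It had the two structures and the list of bonds that change, and it had no number from any calculation. So take the drawing first, as it did. The step as drawn is `Clc1cccc([C:7]#[N+:5][O-:4])c1.C1CC1[C:1]#[CH:8]>>Clc1cccc(-[c:7]2[n:5][o:4][c:1](C3CC3)[cH:8]2)c1`. As drawn, from left to right, this step is a 1,3-dipolar cycloaddition of a nitrile oxide to an alkyne. Partner A is `[O-:4][N+:5]#[C:7]c1cccc(Cl)c1`, which bears O4, N5 and C7, and partner B is `[CH:8]#[C:1]C1CC1`, which bears C1 and C8.

Read the atoms off one at a time. In partner A, C7 carries the chlorinated benzene ring and is triply bonded to N5, and N5 bears O4. In partner B, C1 carries the cyclopropyl group and is triply bonded to C8, the terminal carbon with its hydrogen. Two bonds form, C7-C8 and O4-C1. They close a five-membered ring of C7, N5, O4, C1 and C8, and the product is `Clc1cccc(-[c:7]2[cH:8][c:1](C3CC3)[o:4][n:5]2)c1`. The chlorinated ring stays on C7 and the cyclopropyl group stays on C1.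

What could the forecaster make of that? It reasoned that the carbon-carbon contact would be the stronger frontier match. It expected C7 to pair best with the unsubstituted C8. The forecaster thought the cyclopropyl group on C1 would add a little cost at the oxygen end. It therefore expected the O4-C1 distance to be the longer of the two at the transition state. The forecaster expected a large release of energy over the step and partners still far apart at the transition state. It concluded that the transition state would be early. It reasoned that the main cost of the barrier would be the distortion of the linear dipole into the bent ring geometry.

Now the calculation, one question at a time. The path runs in one stage. The first question is the geometry at the saddle point, and the new bonds are the place to look. There the optimised structure has C7-C8 measuring 2.20 Å at the transition state. The forecast of 2.20 Å for C7-C8 proved exactly right, which counts as a hit. At the oxygen end the calculation has O4-C1 measuring 2.45 Å. The forecast of 2.45 Å for O4-C1 proved exactly right, which counts as a hit. For scale, the same two bonds have C7-C8 measuring 1.43 Å at the product end of the path and O4-C1 measuring 1.35 Å.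

Next come bond orders and charges, with a word on their meaning: the charges are IAO charges and the bond orders are of Wiberg's kind, in the IAO basis, at B3LYP-D3(BJ)/def2-SVP. The two new contacts carry a C7-C8 bond order of 0.27 at the transition state and an O4-C1 bond order of 0.16. Among the bonds of the partners themselves, the same structure shows an N5-O4 bond order of 1.43, a C7-N5 bond order of 2.07 and a C8-C1 bond order of 2.58. How far have the new bonds come? C7-C8 has covered 22% of the way to its product bond order, and O4-C1 has covered 14% of the way to its product bond order. The two forming bonds have made 18% of their change in bond order on average, with a synchronicity of 0.78 at the transition state. The blind forecast that the transition state would be early holds: this is an early transition state.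

The orbitals and the charge of the two partners come next. On the frontier orbitals, the gap from the HOMO of partner A to the LUMO of partner B at B3LYP-D3(BJ)/def2-SVP, 7.6 eV, is larger than the gap from the HOMO of partner B to the LUMO of partner A at B3LYP-D3(BJ)/def2-SVP, 5.0 eV. Charge moves across as well: partner A has taken up 0.03 e of charge at the transition state, and partner B has given up 0.03 e of charge at the transition state.

Last comes the climb itself. Energies are given in electronic energy at ωB97M-V/def2-TZVP//B3LYP-D3(BJ)/def2-SVP in the gas phase and a barrier is counted from the complex of the two partners, unless something else is named. Over the full path the calculation gives a reaction energy that comes to -80.2 kcal/mol between the minima at the two ends of the path, in electronic energy at ωB97M-V/def2-TZVP//B3LYP-D3(BJ)/def2-SVP in the gas phase. Part by part, the 16.4 kcal/mol of electronic energy to distort partner A, the 5.4 kcal/mol of electronic energy to distort partner B and the electronic interaction energy of -11.6 kcal/mol between them add up to the barrier of 10.2 kcal/mol in electronic energy above the separated molecules at B3LYP-D3(BJ)/def2-SVP in the gas phase. The figure for the step itself is a 20.5 kcal/mol barrier above the complex of the two partners, in electronic energy at ωB97M-V/def2-TZVP//B3LYP-D3(BJ)/def2-SVP in the gas phase. The blind forecast of 14.0 kcal/mol for the barrier in electronic energy above the complex of the two partners at ωB97M-V/def2-TZVP//B3LYP-D3(BJ)/def2-SVP in the gas phase proved 6.5 kcal/mol too low.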